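The reaction to follow is `[CH2:3]=[N+:1]=[N-:7].CC(C)(C)[C:2]1=[CH:5]CCC1>>CC(C)(C)[C@:2]12CCC[C@H:5]1[N:7]=[N:1][CH2:3]2`. On the left, C3 is a methylene end with two hydrogens, joined by a double bond to N1, which bears a formal positive charge; N1 is doubly bonded to the terminal N7, which bears a formal negative charge. In the other molecule, C2 and C5 are the two carbons of the double bond in a five-membered carbocycle. C2 carries the tert-butyl group and no hydrogen, whereas C5 carries one hydrogen. The step drawn here, read from left to right, is a 1,3-dipolar cycloaddition of a diazo compound to an alkene. Partner A is `[CH2:3]=[N+:1]=[N-:7]`, which bears N1, C3 and N7, and partner B is `CC(C)(C)[C:2]1=[CH:5]CCC1`, which bears C2 and C5.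

Two bonds form, C3-C2 and N7-C5, and they close a new ring of five atoms that is fused to the carbocycle. C2-C5 drops to a single bond, and C3-N1 drops to a single bond. As drawn, C3 goes to the carbon bearing the tert-butyl group and N7 goes to C5.

The forecaster reasoned that C3 would be the electron-rich end of the dipole. It reasoned that alkyl groups would push electron density toward C5 and, mistakenly, that this would leave C2 the less attractive site for that carbon; such a push would in fact leave C2 electron-poorer, and so more attractive to an electron-rich C3. The tert-butyl group should also block the approach to C2. On that mistaken view of the polarity, the forecaster concluded that this pairing would work against both effects. A further cost would come from gathering the two molecules into a tight bicyclic arrangement. The forecaster pictured C3 kept away from C2 and N7 closing on the open C5. N7-C5 would then be the more developed of the two forming bonds.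

The optimised saddle point has lengths of 2.30 Å for C3-C2 and 2.26 Å for N7-C5 at the transition state. For C3-C2, the forecast of 2.45 Å for C3-C2 was 0.15 Å too long, which counts as a hit. The forecast of 2.25 Å for N7-C5 was 0.01 Å too short, which counts as a hit. The closed ring has a C3-C2 distance of 1.55 Å at the product end of the path and an N7-C5 distance of 1.48 Å.

How far has each bond come? The charges are IAO charges and the bond orders are of Wiberg's kind, in the IAO basis, at B3LYP-D3(BJ)/def2-SVP. The bond order of C3-C2 at the transition state, 0.34, and that of N7-C5, 0.30, are about the same. C3-C2 stands at 34% of its change in bond order at the transition state, and N7-C5 stands at 31% of its change in bond order. On the balance between the two new bonds, the blind forecast that N7-C5 would be further along than C3-C2 at the transition state does not hold: at the transition state, C3-C2 and N7-C5 are about equally far along. The two forming bonds have made 32% of their change in bond order on average at the transition state, and this is an early transition state. The bonds inside the partners show a bond order of 1.53 for C2-C5 at the transition state, a bond order of 1.29 for C3-N1 and a bond order of 2.27 for N1-N7. The path has a single stage.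

Which partner gives electrons? Partner A has given up 0.03 e of charge at the transition state, and partner B has taken up 0.03 e of charge at the transition state.

Now the energies: energies are given in free energy (harmonic, 1 atm) at ωB97M-V/def2-TZVP//B3LYP-D3(BJ)/def2-SVP in the gas phase and a barrier is counted from the complex of the two partners, unless something else is named. What does it cost to bend each partner into shape? The electronic distortion energy of partner B at B3LYP-D3(BJ)/def2-SVP in the gas phase, 10.3 kcal/mol, is smaller than that of partner A, 20.0 kcal/mol. The 20.0 kcal/mol of electronic energy to distort partner A, the 10.3 kcal/mol of electronic energy to distort partner B and the electronic interaction energy of -14.9 kcal/mol between them add up to the barrier of 15.4 kcal/mol in electronic energy above the separated molecules at B3LYP-D3(BJ)/def2-SVP in the gas phase. The climb to the saddle point comes out as a barrier of 27.7 kcal/mol above the complex of the two partners, in free energy (harmonic, 1 atm) at ωB97M-V/def2-TZVP//B3LYP-D3(BJ)/def2-SVP in the gas phase. The blind forecast of 29.0 kcal/mol for the barrier in free energy (harmonic, 1 atm) above the complex of the two partners at ωB97M-V/def2-TZVP//B3LYP-D3(BJ)/def2-SVP in the gas phase was 1.3 kcal/mol too high, which counts as a hit. The step ends with a -25.2 kcal/mol reaction energy between the minima at the two ends of the path, in free energy (harmonic, 1 atm) at ωB97M-V/def2-TZVP//B3LYP-D3(BJ)/def2-SVP in the gas phase.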